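Read the drawing for the groups on and next to the reacting atoms: `C[CH:1]=[CH2:9].O=[C:4](O)[CH:6](O)[OH:2]>>O[CH:6]=[O:2].C[CH:1]([C:4](=O)O)[CH3:9]`. A carbon-carbon bond forms, a carbon-hydrogen bond forms, a carbon-carbon bond breaks, a hydrogen-oxygen bond breaks, a carbon-oxygen single bond becomes a double bond and a carbon-carbon double bond becomes a single bond: this pattern the step shares with the other members of its class, steps that start from two molecules, all from a public data set, all recomputed at one level. Of a structure only the changing bonds, and which of them have an atom in common, decide on membership; 10 non-hydrogen atoms is the largest member's size.

Two molecules stand on the left. Propene carries its double bond between C1 and C9: C1 bears a methyl group and one hydrogen, and C9 is a methylene end. The partner is a two-carbon acid. C4 is the carbon of its carboxylic acid group, and it is bonded to C6. C6 bears one hydrogen and two hydroxyl groups, and one of these hydroxyl groups is the reacting one, O2 with its hydrogen H2. Between these atoms, H2-O2 breaks and C9-H2 forms, while C4-C6 breaks and C1-C4 forms. C6-O2 rises to a double bond and C1-C9 drops to a single bond. At the saddle point the reacting atoms C1, C9, H2, O2, C6 and C4 form a ring of six atoms. New on the right are formic acid, with C6 holding a hydrogen, a hydroxyl group and O2, and a branched acid, with a methyl group at C9 and the acid carbon C4 on C1.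

B3LYP-D3(BJ)/def2-SVP, gas phase, for energies, geometries and harmonic frequencies alike; in this class two molecules meet at the saddle point, and both barriers count from the separated molecules. A barrier with zero-point energy is the electronic barrier plus the change in the energy that vibrations retain at absolute zero. -2.2 kcal/mol: that is the correction of this step, whose barrier is 49.5 kcal/mol in electronic energy and 47.3 kcal/mol with zero-point energy. Over 67 counted steps of the class: a median correction of -2.2 kcal/mol, -3.3 kcal/mol to -1.3 kcal/mol for four in five; this step's correction lies inside that range. An estimate for a further step of the class: its electronic barrier with 2.2 kcal/mol taken off, give or take 1.1 kcal/mol; at least four counted steps in five bear that out. Here: 47.3 kcal/mol with the median correction, 47.3 kcal/mol by the calculation: 0.0 kcal/mol apart, inside the margin. B3LYP-D3(BJ)/def2-SVP puts this step's electronic barrier too low: on the same geometries ωB97M-V/def2-TZVP gives 60.6 kcal/mol.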